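Here is the step on the board: `[N+]([O-])([c:2]1c2CCN(Cc2c[cH:1][cH:6]1)S(c1cc(C(O)=O)ccc1)(=O)=O)=O.F[C:5](F)F>>[C:2]1([N+]([O-])=O)[C@@H:6]([C:5](F)(F)F)[CH:1]C=C2CN(CCC2=1)S(=O)(c1cccc(c1)C(O)=O)=O`. On seeing these structures the forecaster reasoned that the new carbon-carbon sigma bond should be strong and the step clearly exothermic. The forecaster concluded that the transition state should be early, with C5 at a long distance from C6. To the forecaster the trifluoromethyl radical was highly reactive and strongly electrophilic. The forecaster judged an ordinary benzene ring the natural yardstick for the barrier.

The nitro group should withdraw electron density from this ring and lower its highest filled orbitals. The forecaster reasoned that this would weaken the polar stabilisation an electrophilic radical would normally gain at the transition state. That should raise the barrier somewhat. The forecaster assumed that the alkyl substituents would give only a small donation, and it thought the sulfonyl group would keep the nitrogen from helping.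

Two effects were expected to offset part of this. The forecaster argued that attack at C6 would place spin on C2, C1 and the fused carbon para to C6. It reasoned that the nitro group could then delocalise the unpaired electron in the adduct, and it thought some of this would be felt at the saddle point. The forecaster assumed little hindrance at C6, where only a hydrogen would meet the incoming group. The forecaster concluded that the barrier should sit a little above that of benzene. The forecaster expected a long C6-C5 distance at the transition state.

In kind, the step is an attack of a small carbon radical on a ring carbon of a six-membered aromatic ring.

Let us read the drawing before we go on. C6 carries a hydrogen in the substrate and stands between C1 and C2, and C2 bears the nitro group. In the product C6 carries the trifluoromethyl group.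

Behind both energies and geometries stands OrbMol v2, which is a neural network potential. The scale is gas-phase electronic energy, from the separate molecules.

What does the step release or cost overall? We have a reaction energy of -23.6 kcal/mol, between the isolated, relaxed molecules of the two sides. And how high is the climb? This step carries a 2.9 kcal/mol barrier. The blind forecast of 4.5 kcal/mol for the barrier ended up 1.6 kcal/mol too high. One starting conformer lies behind the barrier.

Now the geometry, and we begin in the ring. The two ring bonds at C6 give C1-C6 at 1.38 Å in the path's first minimum and C6-C2 measuring 1.38 Å at the reactant end of the path. Beside these we write C1-C6 measuring 1.41 Å in the transition state and C6-C2 measuring 1.41 Å in the transition structure. The third column of the board holds C1-C6 measuring 1.49 Å at the path's end, C6-C2 measuring 1.50 Å at the end of the path and C6-C5 measuring 1.54 Å at the end of the path. One distance remains for the board: C6-C5 measuring 2.22 Å in the transition structure. The forecast of 2.32 Å for C6-C5 lay 0.10 Å too long. The potential imitates ωB97M-V in def2-TZVPD. A fit to DFT on like steps raised the energy of the separated reactants by four tenths of a kcal/mol.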